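Bonds to make, bonds to break: the labels on this drawing name them, `C[N:2](C)[NH:4][CH2:8][C:1](=O)O>>[NH:4]=[CH2:8].C[N:2](C)[C:1](=O)O`. A carbon-nitrogen bond forms, a carbon-carbon bond breaks, a nitrogen-nitrogen bond breaks and a carbon-nitrogen single bond becomes a double bond: this pattern the step shares with the other members of its class, steps that start from one molecule, all from a public data set, all recomputed at one level. For the class it counts which bonds change and which of them share an atom, nothing else in the molecule; no member has more than 9 non-hydrogen atoms.

N2-C1 is the bond to make; C8-C1 and N2-N4 are the bonds to break. The starting material is a single molecule, a glycine whose nitrogen bears a dimethylamino group, which makes it a hydrazine and an amino acid at once. No atom in the drawing carries a formal charge. Read along its chain: N2 carries two methyl groups and a single bond to N4; N4 carries one hydrogen and a single bond to C8; C8 is a methylene carbon with two hydrogens and a single bond to C1; C1 is the carboxylic acid carbon, with a carbonyl oxygen and a hydroxyl group. N2 and C1 stand at the two ends of this chain and share no bond in the drawing. The two bonds to break are the outer bonds of the chain, and the bond between them, C8-N4, rises to a double bond. At the saddle point N2, N4, C8 and C1 form a ring of four atoms. Two separate molecules come out. One is methanimine, with two hydrogens on C8 and one on N4. The other is dimethylcarbamic acid, where the new N2-C1 bond puts the dimethylamino nitrogen directly on the carboxylic acid carbon.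

One level throughout, B3LYP-D3(BJ)/def2-SVP, geometries and harmonic frequencies included; 298.15 K, an ideal gas at 1 atm; in this class one molecule passes through the saddle point; each barrier is taken from the minimum at the reactant end of the path. The Gibbs free energy of activation is the electronic barrier plus the changes in zero-point energy and thermal enthalpy, plus the entropy term, which is minus the temperature times the change in entropy. -0.7 kcal/mol: that is the correction of this step, whose barrier is 62.8 kcal/mol in electronic energy and 62.1 kcal/mol in free energy. Four in five of 55 counted steps of the class show a correction from -4.3 kcal/mol to -1.0 kcal/mol, median -2.7 kcal/mol; this step's correction lies over that range. On a further step of the class take 2.7 kcal/mol off the electronic barrier and keep a margin of 1.7 kcal/mol: that held in at least four of five counted steps. On this step the rule predicts 60.1 kcal/mol, the calculation finds 62.1 kcal/mol, 2.0 kcal/mol away, outside the margin.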